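Question: for the loss of dihydrogen from `OCC(O)=C(O)O`, how high is the barrier, and how does the number depend on the level at which the energy is evaluated?

Start with the groups around the reacting atoms in `O[C:1]([OH:6])=[C:8](O)[CH2:5]O`. C1 carries two hydroxyl groups; one of them is O6 with its hydrogen H6. C1 is drawn with a double bond to C8, and C8 bears a hydroxyl group of its own. C8 is joined by a single bond to C5, a carbon that holds a hydroxyl group and the hydrogen H5. The products are `O[C:1](=[O:6])/[C:8](O)=[CH:5]\O` and `[H][H]`.

Reading the two sides against each other gives the list of changes. O6-H6 breaks and C5-H5 breaks. H6-H5 forms, and this new bond is the whole of the second product. In the carbon chain the double bond is redrawn. C1-C8 drops to a single bond, C5-C8 rises to a double bond, and C1-O6 rises to a double bond, which leaves a carboxylic acid group at C1. At the saddle point the reacting atoms H6, O6, C1, C8, C5 and H5 form a ring of six atoms.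

The saddle point and the minima on both sides of it were optimised at B3LYP-D3(BJ)/def2-SVP in the gas phase. The other levels are single points on those structures. Two questions are open. How high is the barrier at the level of the geometry? What does each of the other two levels make of it, and of the reaction energy?

A convention is needed for the energies: unless something else is named, an energy here is an electronic energy at B3LYP-D3(BJ)/def2-SVP in the gas phase, and a barrier is counted from the minimum at the reactant end of the path. For the climb to the saddle point the calculation finds a barrier of 40.8 kcal/mol in electronic energy above the minimum at the reactant end of the path at B3LYP-D3(BJ)/def2-SVP in the gas phase. Across the whole step it comes to a -9.6 kcal/mol reaction energy in electronic energy between the minima at the two ends of the path at B3LYP-D3(BJ)/def2-SVP in the gas phase.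

Now the second level in turn. The single points yield a barrier of 49.6 kcal/mol in electronic energy above the minimum at the reactant end of the path at M06-2X/def2-TZVP//B3LYP-D3(BJ)/def2-SVP in the gas phase. As for the shift, going from B3LYP-D3(BJ)/def2-SVP to M06-2X/def2-TZVP//B3LYP-D3(BJ)/def2-SVP, in electronic energy in the gas phase, raises the barrier, counted from the minimum at the reactant end of the path, by 8.8 kcal/mol. The two ends of the path are separated by a -2.3 kcal/mol reaction energy in electronic energy between the minima at the two ends of the path at M06-2X/def2-TZVP//B3LYP-D3(BJ)/def2-SVP in the gas phase.

The third level comes next. Here the computed result is a barrier of 47.7 kcal/mol in electronic energy above the minimum at the reactant end of the path at ωB97M-V/def2-TZVP//B3LYP-D3(BJ)/def2-SVP in the gas phase. Set against the level of the geometry, going from B3LYP-D3(BJ)/def2-SVP to ωB97M-V/def2-TZVP//B3LYP-D3(BJ)/def2-SVP, in electronic energy in the gas phase, raises the barrier, counted from the minimum at the reactant end of the path, by 6.9 kcal/mol. For the step as a whole the single points give a -4.0 kcal/mol reaction energy in electronic energy between the minima at the two ends of the path at ωB97M-V/def2-TZVP//B3LYP-D3(BJ)/def2-SVP in the gas phase.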